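Two bonds have to be made in `CC(C)/[CH:2]=[S+:6]/[O-:3].C/[CH:7]=[CH:4]\C(F)(F)F>>CC(C)[C@H:2]1[S:6][O:3][C@@H:7](C)[C@H:4]1C(F)(F)F`: C2-C4 and O3-C7. C2 carries the isopropyl group, C4 the trifluoromethyl group and C7 the methyl group. S6 is drawn with a positive charge and O3 with a negative one, and the product is drawn without charges. No bond is lost outright in the drawing. C2-S6 drops to a single bond, and C4-C7 drops to a single bond. In the product, C2, S6, O3, C7 and C4 stand in a ring of five atoms.

As drawn, from left to right, this step is a 1,3-dipolar cycloaddition of a sulfine (a thiocarbonyl oxide) to an alkene.

The reacting atoms at the saddle point form a ring of five atoms, and its shape is endo. That saddle point and the minima on both sides were optimised at B3LYP-D3(BJ)/def2-SVP in the gas phase. Every other level here is a single point on those structures. How high is the barrier at the level of the optimisation, and what do the single points give for this same saddle point?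

Barriers are counted from the separated molecules; unless something else is named they are given in electronic energy, in the gas phase, at B3LYP-D3(BJ)/def2-SVP. At the level of the optimisation, the calculation arrives at a barrier in electronic energy above the separated molecules at B3LYP-D3(BJ)/def2-SVP in the gas phase that comes to 4.7 kcal/mol. Taking the single points in turn, the saddle point carries a barrier in electronic energy above the separated molecules at M06-2X/6-311+G(d,p)//B3LYP-D3(BJ)/def2-SVP in the gas phase that comes to 10.6 kcal/mol. The next single point assigns it a barrier in electronic energy above the separated molecules at PBE0-D3(BJ)/def2-TZVP//B3LYP-D3(BJ)/def2-SVP in the gas phase that comes to 15.7 kcal/mol.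

Now the other end of the step: what separates the ring as drawn from the two starting molecules? The optimised minima carry a reaction energy in electronic energy between the separate, relaxed molecules of the two sides at B3LYP-D3(BJ)/def2-SVP in the gas phase that comes to -44.9 kcal/mol. Single points on those minima yield a reaction energy in electronic energy between the separate, relaxed molecules of the two sides at M06-2X/6-311+G(d,p)//B3LYP-D3(BJ)/def2-SVP in the gas phase that comes to -47.0 kcal/mol. The remaining single point yields a reaction energy in electronic energy between the separate, relaxed molecules of the two sides at PBE0-D3(BJ)/def2-TZVP//B3LYP-D3(BJ)/def2-SVP in the gas phase that comes to -32.9 kcal/mol.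

How large is the shift in the barrier at each single point, measured from the level of the optimisation? Set against B3LYP-D3(BJ)/def2-SVP, M06-2X/6-311+G(d,p)//B3LYP-D3(BJ)/def2-SVP raises the barrier, counted from the separated molecules, by 6.0 kcal/mol, both in electronic energy in the gas phase. Set against B3LYP-D3(BJ)/def2-SVP, PBE0-D3(BJ)/def2-TZVP//B3LYP-D3(BJ)/def2-SVP raises the barrier, counted from the separated molecules, by 11.1 kcal/mol, both in electronic energy in the gas phase. Outside that comparison, ωB97M-V/def2-TZVP, which benchmarks usually find more accurate, gives this step a barrier of 17.7 kcal/mol and a reaction energy of -35.1 kcal/mol on the same geometries.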